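`[C@H:4]1([C:6]([NH:7][c:3]2ccc(cc2C)N2C[C@H](CC2)N2CCC[C@@H]2C)=[O:5])[O:2]CCC1`

The part that moves is the C6-N7 bond, the link between the carbonyl carbon and the amide nitrogen of this molecule.

`[C@H:4]1([C:6]([NH:7][c:3]2ccc(cc2C)N2C[C@H](CC2)N2CCC[C@@H]2C)=[O:5])[O:2]CCC1`

Carbon C6 carries O5 and the tetrahydrofuran carbon C4, whose ring holds O2. Nitrogen N7 carries H7 and the aryl carbon C3. That aryl ring bears a methyl group beside C3 and, opposite C3, a pyrrolidine linked to another pyrrolidine with a methyl group. What happens here is a rotation about the carbon-nitrogen bond in an N-aryl amide. The atoms O5, C6, N7 and H7 give the angle to follow along the turn. Energies and geometries were taken from a neural network potential named OrbMol v2.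

A blind forecast preceded the calculation; it saw the drawing, the type of step and a note on the start, and no number. The forecaster took C6-N7 as a bond with partial double-bond character, whose turning would break the overlap of the nitrogen lone pair with the carbonyl. It read the start as the usual arrangement, with C3 syn to O5 and H7 anti, and with H7 pointing at the ring oxygen O2 in a contact that added stability in the gas phase. The end, it reasoned, lost that contact and pushed the aryl ring toward C4, where the methyl group beside C3 forced a further twist that eased the clash at some cost in conjugation, and it placed the end above the start. It judged the barrier lower than in a simple alkyl amide, because the aryl group competes for the lone pair and stabilises the perpendicular saddle, though the electron-rich para amino group weakens that aid. The electron-withdrawing oxygen on C4 and the lost hydrogen bond, it thought, added to the climb. At the saddle it pictured the nitrogen turning pyramidal and the axis stretching toward a single bond, with the distant pyrrolidine groups doing little beyond donating electrons.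

The answer now turns from reasons to computed values. OrbMol v2 stands in for ωB97M-V/def2-TZVPD. The first task is to state what the turn exchanges. The side of O5 is held by C3 at the start and by H7 at the end.

How much energy does the turn cost? The zero is the starting form, in gas-phase electronic energy. The path passes over a saddle point 21.1 kcal/mol above the start. The barrier comes from a single starting conformer. For the barrier the guess came to 17.0 kcal/mol, 4.1 kcal/mol too low. Counted from the start, the final form is 4.3 kcal/mol higher, and the profile also holds a barrier of 16.8 kcal/mol for the way back. On end minus start the forecaster gave 5.0 kcal/mol, which is 0.7 kcal/mol too high.

How does the axis itself respond at the top? C6-N7 reads 1.45 Å in the transition structure, against 1.35 Å at the start and 1.36 Å at the end. The guess of 1.44 Å for the axis at the saddle point proved 0.01 Å too short. The sum of the three bond angles at N7 reads about 335° at the saddle point, against 359° at the start and 360° at the end.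

The angles about the axis trace the path of the turning groups. The dihedral angle O5-C6-N7-H7 is about -175° at the start, 70° at the saddle point and about 5° at the end. The dihedral angle O5-C6-N7-C3 reads -55° at the transition state, against about -5° at the start and about 180° at the end. At the saddle point C3 and H7 straddle the carbonyl plane and lean toward O5.

What becomes of the contact the forecaster named? The distance H7···O2 is 2.1 Å at the start, 3.7 Å at the saddle and 3.8 Å at the end.

The neighbouring bonds complete the account. At the start C6-O5 is 1.22 Å, at the saddle point 1.20 Å, at the end 1.22 Å. At the transition state C6-C4 stands at 1.52 Å; it is 1.53 Å at the start and 1.53 Å at the end. C3-N7 turns as well on the way, and a turn about C6-C4 comes with the motion. A last limit on this answer concerns the path itself. Only one of the two ways over the top was computed.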